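`Br[C:6]#[N+:4][O-:1].[CH2:3]=[O:5]`

The only change is the group on C6: a bromine in `[O-:1][N+:4]#[C:6]Br`, a hydrogen in `[CH:6]#[N+:4][O-:1]`. As a synthetic chemist I read both as the same job, a three-atom unit, C6, N4 and O1, closing onto the same partner, `C=O`. Drawn out for the bromo member, the reaction is `Br[C:6]#[N+:4][O-:1].[CH2:3]=[O:5]>>Br[C:6]1=[N:4][O:1][CH2:3][O:5]1`. Two bonds form, C6-O5 and O1-C3, while C6-N4 drops to a double bond and O5-C3 drops to a single bond, giving the five-membered ring of `Br[C:6]1=[N:4][O:1][CH2:3][O:5]1`. The varied group stands directly on a reacting atom: C6 takes on one of the new bonds.

Before setting up either reaction I want answers to a few plain questions. How high is the barrier with bromine on that carbon, and how high with hydrogen? Does the new bond at C6 look any different at the transition state? What happens at the other new bond? Where does each reaction end up?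

For the energies, unless something else is named, an energy here is an electronic energy at ωB97M-V/def2-TZVP on geometries from B3LYP-D3(BJ)/def2-SVP in the gas phase, and a barrier is counted from the separated molecules. On the barrier itself, going from the hydrogen member to the bromo member lowers the barrier in electronic energy above the separated molecules at ωB97M-V/def2-TZVP//B3LYP-D3(BJ)/def2-SVP in the gas phase by 3.8 kcal/mol, from 13.2 kcal/mol to 9.4 kcal/mol.

Now the two transition states, one bond at a time. The group stands on C6. The bond to look at next is C6-O5. At that carbon, C6-O5 at the transition state of the bromo member, 2.00 Å, is longer than that bond at the transition state of the hydrogen member, 1.96 Å. Each member's two new bonds can then be set against each other. In the bromo member, C6-O5 at the transition state of the bromo member, 2.00 Å, is shorter than O1-C3, 2.09 Å. In the hydrogen member, O1-C3 at the transition state of the hydrogen member, 2.12 Å, is longer than C6-O5, 1.96 Å.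

Next, the electrons: charges are IAO charges and bond orders are Wiberg bond orders in the IAO basis, at B3LYP-D3(BJ)/def2-SVP. The other new bond is O1-C3, and the reacting atoms each carry a charge worth checking. For that bond's length and those charges, the two members are about the same in the O1-C3 distance, the charge on C6, the charge on O1, the charge on O5 and the charge on C3, all at the transition state. Back on the hydrogen member, O1-C3 and C6-O5 are about equally far along at the transition state of the hydrogen member. Along the path from reactants to product, the transition state is early in both members.

That leaves the end of the step, the closed ring. There, the reaction energy in electronic energy between the separate, relaxed molecules of the two sides at ωB97M-V/def2-TZVP//B3LYP-D3(BJ)/def2-SVP in the gas phase for the hydrogen member, -41.9 kcal/mol, is higher than that for the bromo member, -47.5 kcal/mol. One last check uses the energies from the geometry calculation itself: the barrier in electronic energy above the separated molecules at B3LYP-D3(BJ)/def2-SVP in the gas phase for the hydrogen member, 11.7 kcal/mol, is higher than that for the bromo member, 8.0 kcal/mol.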